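Both paths start from one molecule and break one bond. The molecule is `CO[C@H:4]1[C:2](=O)[CH:7]=[C:5]1c1ccccc1Cl`. Its skeleton is a four-membered carbon ring that contains a ketone and one double bond. Read around the ring: C4 is bonded to C2, C2 to C7, C7 doubly to C5, and C5 back to C4. The methoxy group stands on C4 and the ortho-chlorophenyl ring on C5.

What happens to this ring is shared as well. For the E-alkene path it is drawn as `CO[C@H:4]1[C:2](=O)[CH:7]=[C:5]1c1ccccc1Cl>>CO/[CH:4]=[C:5](/c1ccccc1Cl)[CH:7]=[C:2]=O`. C2-C4 breaks and the ring opens. C5-C4 rises to a double bond, C2-C7 rises to a double bond, and C7-C5 drops to a single bond. The open chain carries a ketene at one end, with C2 doubly bonded to both C7 and its oxygen.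

Where, then, do the paths part? They part at the new double bond between C4 and C5. C4 bears the methoxy group, C5 bears the aryl ring and the ketene arm, and these groups can stand in two ways across that bond. The E-alkene path ends at `CO/C=C(\C=C=O)c1ccccc1Cl` and the Z-alkene path at `CO/C=C(/C=C=O)c1ccccc1Cl`. The bonds are the same on both paths, and the names differ.

Where on each path does the saddle point stand? To speak of how far a bond has gone, by bond order is meant the Wiberg bond order in the IAO basis, at B3LYP-D3(BJ)/def2-SVP. Along the ring opening, the transition state is central in both paths.

How high does each saddle point stand above the shared reactant? For the energies, what follows is electronic energy at ωB97M-V/def2-TZVP on geometries from B3LYP-D3(BJ)/def2-SVP in the gas phase, with each barrier counted from the reactant at its lowest located minimum, wherever nothing else is named. In the calculation, from the E-alkene path to the Z-alkene path the barrier in electronic energy above the reactant at its lowest located minimum at ωB97M-V/def2-TZVP//B3LYP-D3(BJ)/def2-SVP in the gas phase goes down by 12.4 kcal/mol, from 37.9 kcal/mol to 25.5 kcal/mol. On these barriers, the Z-alkene path is favoured over the E-alkene path, of the paths computed.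

What sets the two transition states apart? Begin with the bond that breaks: how long is C2-C4 on each path, and what share of its change in bond order has it made? The two paths are about the same in the C2-C4 distance and the share of its change in bond order that C2-C4 has made, all at the transition state.

Now the other end of each path. What energy separates each open chain from the ring it came from? For the two products, the reaction energy in electronic energy between the reactant and the product, each at its lowest located minimum at ωB97M-V/def2-TZVP//B3LYP-D3(BJ)/def2-SVP in the gas phase on the Z-alkene path, 0.8 kcal/mol, is higher than that on the E-alkene path, -1.1 kcal/mol.

One question remains: how do the barriers read on the energies of the geometry optimisation itself? There, the barrier in electronic energy above the reactant at its lowest located minimum at B3LYP-D3(BJ)/def2-SVP in the gas phase on the E-alkene path, 34.1 kcal/mol, is higher than that on the Z-alkene path, 22.9 kcal/mol.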